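`C[C:7](C)=[C:6](N)N=[C:3](N)[NH2:9]`

Which groups sit on the reacting atoms as drawn? C7 carries two methyl groups and a double bond to C6. C6 carries an amino group and the chain nitrogen, and that nitrogen is double-bonded to C3, which carries two amino groups, one of them N9. The reaction as drawn is `C[C:7](C)=[C:6](N)N=[C:3](N)[NH2:9]>>C[C:7](C)([C@:6]1(N)N=[C:3]1N)[NH2:9]`.

The steps classed with this one are steps that start from one molecule, taken from two public data sets and computed anew; they share one pattern of bonds with it: a carbon-carbon bond forms, a carbon-nitrogen bond forms, a carbon-nitrogen bond breaks and a carbon-carbon double bond becomes a single bond. The class takes in which changing bonds share an atom and leaves out all else in a structure; in size the members go up to 10 non-hydrogen atoms.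

What kind of molecule is the reactant? It is an open chain with no ring. Its backbone runs through C7, C6, the chain nitrogen, C3 and N9, with C7 and N9 at the two ends.

Which bonds change? C6-C3 forms, between two carbons that until now share only the chain nitrogen as a neighbour. C7-N9 forms. C3-N9 breaks, and C6-C7 drops to a single bond. At the saddle point the reacting atoms C3, C6, C7 and N9 form a ring of four atoms.

What is new in the product? A ring of three atoms, made up of C6, C3 and the former chain nitrogen, has closed. Outside that ring C6 now bears the amino group and C7, C7 bears N9 and the two methyl groups, and C3 bears one amino group.

Barriers from the minimum at the reactant end of the path, in electronic energy, in the gas phase, on geometries optimised at B3LYP-D3(BJ)/def2-SVP.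

This step's barrier is 99.0 kcal/mol at B3LYP/def2-SVP and 98.3 kcal/mol at B3LYP-D3(BJ)/def2-SVP: it moves by -0.7 kcal/mol. Eight of ten of the 182 steps of its class computed alike show a move between -1.8 kcal/mol and +0.2 kcal/mol, with a median of -0.7 kcal/mol: this step lies inside that span. A median move of -0.7 kcal/mol is less than the scatter around it: the allowance counts for more than the median; for a next step computed alike expect the barrier at B3LYP-D3(BJ)/def2-SVP within 1.1 kcal/mol of its barrier at B3LYP/def2-SVP plus the class's median: it held in eight of ten or more of these steps. Taken as it is, this step's barrier at B3LYP/def2-SVP misses the one at B3LYP-D3(BJ)/def2-SVP by 0.7 kcal/mol; once the median is added the distance is 0.0 kcal/mol (the sum: 98.3 kcal/mol): within the allowance. This step belongs to the 182 steps counted.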